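Two molecules meet here, and they can meet in two ways. The azomethine ylide `[CH2-:2]/[N+:5](C)=[CH:9]\C` carries two carbon ends on N5: C2, a bare methylene end, and C9, which bears a methyl group. The terminal alkyne `[CH:3]#[C:7]c1cccnc1` also has two distinct ends: C3, which bears hydrogen, and C7, which bears the pyridine ring. A cycloaddition joins each ylide end to one alkyne end, and that allows two pairings.

On the substituted carbon at unsubstituted carbon path, C9 bonds to C3 and C2 bonds to C7: `C/[N+:5]([CH2-:2])=[CH:9]/C.c1cncc([C:7]#[CH:3])c1>>C[N:5]1[CH2:2][C:7](c2cccnc2)=[CH:3][C@@H:9]1C`. Two bonds form, C9-C3 and C2-C7. On the substituted carbon at substituted carbon path the partners swap: `C/[N+:5]([CH2-:2])=[CH:9]/C.c1cncc([C:7]#[CH:3])c1>>C[N:5]1[CH2:2][CH:3]=[C:7](c2cccnc2)[C@@H:9]1C`. The two new bonds are then C9-C7 and C2-C3.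

Either way a five-membered ring closes, built from N5, C2, C3, C7 and C9. C9-N5 drops to a single bond, and C3-C7, drawn triple in the alkyne, is drawn double in the ring. In neither case does a drawn bond of the pyridine ring change. The two products are regioisomers. In `C[C@H:9]1[CH:3]=[C:7](c2cccnc2)[CH2:2][N:5]1C` the ring carbon C7 is bonded to C2, with C3 standing between it and C9. In `C[C@H:9]1[C:7](c2cccnc2)=[CH:3][CH2:2][N:5]1C` C7 is bonded directly to C9, the carbon with the methyl group.

Three questions are open. How far has each path come at its transition state? How high is each barrier? And in what do the two transition states differ?

At each saddle point the reacting atoms form a ring of five atoms. By bond order is meant the Wiberg bond order in the IAO basis, by charge the IAO charge, at B3LYP-D3(BJ)/def2-SVP. As to the position on the path, the transition state is early in both paths. Set side by side, the two paths are about the same in the mean share of their change in bond order that the two forming bonds have made, the charge on C9 and the charge on C2, all at the transition state.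

Now the heights of the two saddle points. Here the level is ωB97M-V/def2-TZVP//B3LYP-D3(BJ)/def2-SVP in the gas phase, energies are told in electronic energy and a barrier is measured from the separated molecules, save where something else is named. In the calculation, the barrier in electronic energy above the separated molecules at ωB97M-V/def2-TZVP//B3LYP-D3(BJ)/def2-SVP in the gas phase on the substituted carbon at substituted carbon path, 0.3 kcal/mol, and that on the substituted carbon at unsubstituted carbon path, 1.2 kcal/mol, are about the same. Expressed as a gap, the barrier in electronic energy above the separated molecules at ωB97M-V/def2-TZVP//B3LYP-D3(BJ)/def2-SVP in the gas phase of the substituted carbon at unsubstituted carbon path and that of the substituted carbon at substituted carbon path lie 0.9 kcal/mol apart, which counts as about the same. On the verdict, the substituted carbon at substituted carbon path and the substituted carbon at unsubstituted carbon path lie too close to name a winner.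

What differs between the two saddle points? One question concerns the two new bonds of each path: how evenly do they grow? On that measure, the synchronicity at the transition state of the substituted carbon at substituted carbon path, 0.68, is smaller than that at the transition state of the substituted carbon at unsubstituted carbon path, 0.78.

A second place to look is the alkyne, whose two ends change partners from one path to the other. On the path that joins C9 to C3, the saddle point has a charge of -0.24 e on C3 at the transition state of the substituted carbon at unsubstituted carbon path and a charge of -0.08 e on C7. On the path that joins C9 to C7, the saddle point has a charge of -0.09 e on C7 at the transition state of the substituted carbon at substituted carbon path and a charge of -0.23 e on C3.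

The two regioisomers stand at the ends of the paths. For these, the reaction energy in electronic energy between the separate, relaxed molecules of the two sides at ωB97M-V/def2-TZVP//B3LYP-D3(BJ)/def2-SVP in the gas phase on the substituted carbon at substituted carbon path, -85.5 kcal/mol, and that on the substituted carbon at unsubstituted carbon path, -85.9 kcal/mol, are about the same.

The last comparison returns to the saddle points, at the level of the geometries: the barrier in electronic energy above the separated molecules at B3LYP-D3(BJ)/def2-SVP in the gas phase on the substituted carbon at unsubstituted carbon path, -2.8 kcal/mol, is higher than that on the substituted carbon at substituted carbon path, -4.3 kcal/mol.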